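Reading the groups off the drawing: the azine `C[c:8]1[n:10][n:1][cH:4][n:11][n:3]1` has a methyl group on C8 and a hydrogen on C4, and the alkyne `[CH:2]#[C:6]C(C)=O` has an acetyl group on C6 and a hydrogen on C2. The whole step, with labels: `C[c:8]1[n:10][n:1][cH:4][n:11][n:3]1.CC(=O)[C:6]#[CH:2]>>CC(=O)[C:6]1=[CH:2][C@@:8]2(C)[N:10]=[N:1][C@@H:4]1[N:11]=[N:3]2`. The step drawn here, read from left to right, is a Diels-Alder reaction of an azine with an alkyne.

The azine is a six-membered ring of four nitrogens and two carbons, with C8 and C4 opposite each other and the nitrogens in two adjacent pairs, N10 beside N1 and N3 beside N11. The alkyne is a ketone with a terminal triple bond between C6 and C2. The product `CC(=O)[C:6]1=[CH:2][C@:8]2(C)[N:3]=[N:11][C@H:4]1[N:1]=[N:10]2` is one bicyclic molecule, with C8 and C4 as bridgeheads and three two-atom bridges between them: C2-C6, N10-N1 and N3-N11. Two bonds are new. C8-C2 forms between the methyl-bearing ring carbon and the hydrogen-bearing alkyne carbon, and C4-C6 forms between the hydrogen-bearing ring carbon and the acetyl-bearing alkyne carbon. No connection between two atoms is gone on the product side. C2-C6 drops to a double bond. In the former azine ring, C8-N3, C8-N10, N1-C4 and N11-C4 each drop to a single bond, while N3-N11 and N10-N1 each rise to a double bond. C8 and C4 are drawn as stereocentres in the product.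

Both reaction energies are differences between the separate, relaxed molecules of the two sides, product side less reactant side; in this class two molecules become one; energies, geometries and harmonic frequencies alike come from B3LYP-D3(BJ)/def2-SVP, gas phase. The correction of this step is +3.6 kcal/mol: its reaction energy is -46.3 kcal/mol in electronic energy and -42.7 kcal/mol with zero-point energy. Joining two molecules into one turns part of their free motion into vibrations; each vibration holds zero-point energy even at absolute zero, and the product side carries more of that energy: the surplus is the correction. Over 30,156 computed steps of every class in which two molecules become one (up to 28 non-hydrogen atoms), the correction has a median of +4.5 kcal/mol, and four in five lie between +3.4 kcal/mol and +5.6 kcal/mol; where no class is known, the rule by the count of molecules serves: add 4.5 kcal/mol to the electronic reaction energy and keep a margin of 1.1 kcal/mol. That margin comes from the classes counted, most of them cycloadditions, and holds less often outside them. Among 182 counted steps of this class the median correction is +3.5 kcal/mol; +3.0 kcal/mol to +3.9 kcal/mol holds four in five; this step lies inside that range. The class's rule gives a further step's reaction energy with zero-point energy as its electronic reaction energy plus 3.5 kcal/mol, and its margin is 0.5 kcal/mol, that range's farthest reach from its median, which covers at least four in five of the counted steps; it is the correction's spread that the margin measures: how accurate the reaction energy is at this level is another matter. This step by the count of molecules: -41.8 kcal/mol, against -42.7 kcal/mol from the calculation, a gap of 0.9 kcal/mol, inside the count's margin of 1.1 kcal/mol. With the class's median instead, -46.3 kcal/mol plus 3.5 kcal/mol makes -42.8 kcal/mol, 0.1 kcal/mol away from the computed -42.7 kcal/mol, inside the class's margin of 0.5 kcal/mol; the nearer estimate is the class's.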